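`C/[CH:4]=[C:5](/C)N.C=[N:2][NH2:1]`

How does the N1-N2 bond get added across the C4-C5 double bond in this reaction, and how high is the climb?

Let's begin with what is drawn. One partner is `C/[CH:4]=[C:5](/C)N`. Its double bond joins C4 and C5; C4 carries a methyl group and one hydrogen, and C5 carries a methyl group and an amino group. The other partner is `C=[N:2][NH2:1]`. Here N2 carries a methylene end through a double bond, and a single bond joins it to N1, an amino nitrogen with two hydrogens. On the other side of the arrow stands `C=[N:2][CH:4](C)[C:5](C)(N)[NH2:1]`.

Read that product atom by atom. C4 still has its methyl group and its hydrogen, and it is now joined to N2. C5 still has its methyl group and its amino group, and it now holds N1 as a second amino group. N2 keeps its methylene end, and N1 keeps its two hydrogens. So the drawing alone tells you what has to happen: C5-N1 forms, C4-N2 forms, N1-N2 breaks, and C5-C4 drops to a single bond. At the transition state the reacting atoms form a ring of four atoms: C4, C5, N1 and N2.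

From the structures one would expect the amino group to decide the order of events. The forecaster reasoned that C4 would be the nucleophilic carbon because the lone pair of the amino nitrogen would push electron density onto it. It reasoned that C4 would reach toward N2 as the opening event. The forecaster expected charge to build up on the fragment holding N1 and N2. That charge should be relieved as N1 left N2 and swung onto C5. The forecaster pictured a distinct second phase past the saddle point in which N1-N2 would break and C5-N1 would close. It concluded that the path would run in two stages through one transition state. The forecaster expected that transition state to be central. The forecaster judged the height of the barrier from two things: N1 should be a poor leaving group, and N2 should be a weak electrophile.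

Now we walk along the path from the reactant end. What follows is electronic energy at B3LYP-D3(BJ)/def2-SVP in the gas phase wherever nothing else is named, with each barrier counted from the complex of the two partners. The bond orders are of Wiberg's kind, in the IAO basis.

Keep your eye on three contacts as you go: C5-N1, C4-N2 and N1-N2, with the energy beside them. In the calculation, 24% into the stretch of the path in which the bonds change, the electronic energy at B3LYP-D3(BJ)/def2-SVP in the gas phase stands at 44.6 kcal/mol above the complex of the two partners; C5-N1 is 2.34 Å long (bond order 0.06), C4-N2 is 2.02 Å long (0.27), N1-N2 is 1.43 Å long (1.02).

Next, look for the summit. Where does the transition state lie along this stretch? The transition state comes at 62% of the stretch of the path in which the bonds change. The climb to that saddle comes out as a 72.0 kcal/mol barrier in electronic energy above the complex of the two partners at B3LYP-D3(BJ)/def2-SVP in the gas phase. Beside it stands a 71.6 kcal/mol barrier in electronic energy above the complex of the two partners at ωB97M-V/def2-TZVP//B3LYP-D3(BJ)/def2-SVP in the gas phase. The blind forecast of 45.0 kcal/mol for the barrier in electronic energy above the complex of the two partners at B3LYP-D3(BJ)/def2-SVP in the gas phase was 27.0 kcal/mol too low. On the saddle's place in the path, the blind forecast that the transition state would be central holds: judged by how far the bond changes have come, the transition state is central.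

Do the bonds change together or one after the other? The forecast that C4-N2 would change before N1-N2 along the path holds: along the path N1-N2 lags behind C4-N2. Where does C5-N1 stand in that sequence? Along the path C4-N2 changes before C5-N1, and along the path C5-N1 changes before N1-N2.

Then the overall shape of the profile. The blind forecast that the path would run in two stages does not hold: the path has a single stage.

Now cross the saddle and look at the same three contacts once more. On the far side of the saddle, 76% into the stretch of the path in which the bonds change, the electronic energy at B3LYP-D3(BJ)/def2-SVP in the gas phase stands at 63.4 kcal/mol above the complex of the two partners; C5-N1 is 1.63 Å long (bond order 0.80), C4-N2 is 1.51 Å long (0.95), N1-N2 is 1.61 Å long (0.61). The point at 76% of that stretch is not the path's end: its energy stands 84.2 kcal/mol above the minimum at the product end of the path. The whole step carries a -20.8 kcal/mol reaction energy in electronic energy between the minima at the two ends of the path at B3LYP-D3(BJ)/def2-SVP in the gas phase.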